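`C[C:9]1=[C:8](C2CCCC2)[O:1][C:3](=[O:6])[C:4]1=[O:10]`

Student: People quote several numbers for the barrier of this carbon monoxide loss, so which one is the barrier, and how high is it?

Tutor: Let us begin with the drawing. The five-membered ring runs through O1, C3, C4, C9 and C8. C3 carries the doubly bonded oxygen O6 and sits between O1 and C4, while C4 carries the doubly bonded oxygen O10. C9 bears a methyl group, and C8 bears a cyclopentyl group and is joined to O1. The step as drawn is `C[C:9]1=[C:8](C2CCCC2)[O:1][C:3](=[O:6])[C:4]1=[O:10]>>C[C:9]([C:8](C1CCCC1)=[O:1])=[C:4]=[O:10].[C-:3]#[O+:6]`. As drawn, from left to right, this step is a loss of carbon monoxide from a furan-2,3-dione to an alpha-oxoketene. O1-C3 and C3-C4 break, and C3 leaves with O6.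

The forecaster reasoned that the ring should be electron-poor and that the bonds to C3 should be weak. It thought that the atoms would still have to reorganize and give up some conjugation before the ketene could form. For the energy of the whole step, the forecaster reasoned that breaking two sigma bonds would be offset by the carbon-oxygen triple bond, the ketene and a conjugated acyl group. It expected the products to lie above the reactant in electronic energy.

Now for numbers. Energies are given in electronic energy at ωB97M-V/def2-TZVP//B3LYP-D3(BJ)/def2-SVP in the gas phase, unless something else is named, and a barrier is counted from the reactant at its lowest located minimum. The calculation places the saddle point at a 32.1 kcal/mol barrier in electronic energy above the reactant at its lowest located minimum at ωB97M-V/def2-TZVP//B3LYP-D3(BJ)/def2-SVP in the gas phase. The blind forecast of 30.0 kcal/mol for the barrier in electronic energy above the reactant at its lowest located minimum at ωB97M-V/def2-TZVP//B3LYP-D3(BJ)/def2-SVP in the gas phase was 2.1 kcal/mol too low.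

Keep that saddle point and change the kind of energy. The next entry is a 29.5 kcal/mol barrier in electronic energy with zero-point energy above the reactant at its lowest located minimum at ωB97M-V/def2-TZVP//B3LYP-D3(BJ)/def2-SVP in the gas phase. Then comes a 30.1 kcal/mol barrier in enthalpy above the reactant at its lowest located minimum at ωB97M-V/def2-TZVP//B3LYP-D3(BJ)/def2-SVP in the gas phase. The free energy of activation is the free energy difference between the transition state and the reactant, the quantity that enters the rate of the step. Its value here is a 28.9 kcal/mol barrier in free energy (harmonic, 1 atm) above the reactant at its lowest located minimum at ωB97M-V/def2-TZVP//B3LYP-D3(BJ)/def2-SVP in the gas phase. Treating the low modes separately gives a 29.0 kcal/mol barrier in free energy (low modes after Grimme, 1 atm) above the reactant at its lowest located minimum at ωB97M-V/def2-TZVP//B3LYP-D3(BJ)/def2-SVP in the gas phase. The other standard state appears in a 28.9 kcal/mol barrier in free energy (harmonic, 1 M) above the reactant at its lowest located minimum at ωB97M-V/def2-TZVP//B3LYP-D3(BJ)/def2-SVP in the gas phase. With both changes, the entry is a 29.0 kcal/mol barrier in free energy (low modes after Grimme, 1 M) above the reactant at its lowest located minimum at ωB97M-V/def2-TZVP//B3LYP-D3(BJ)/def2-SVP in the gas phase.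

Next, keep the geometries and change the method: with the saddle point and the minima on both sides kept as optimised at B3LYP-D3(BJ)/def2-SVP, the barrier in electronic energy above the reactant at its lowest located minimum in the gas phase comes to 32.2 kcal/mol at B3LYP-D3(BJ)/def2-SVP, 32.0 kcal/mol at B3LYP/6-31G(d), 36.7 kcal/mol at PBE0-D3(BJ)/def2-TZVP, 33.4 kcal/mol at ωB97X-D/6-311+G(d,p) and 32.1 kcal/mol at ωB97M-V/def2-TZVP. Set against the geometry's own level, in electronic energy in the gas phase, the change from B3LYP-D3(BJ)/def2-SVP to PBE0-D3(BJ)/def2-TZVP//B3LYP-D3(BJ)/def2-SVP raises the barrier, counted from the reactant at its lowest located minimum, by 4.6 kcal/mol. For a second method, in electronic energy in the gas phase, the change from B3LYP-D3(BJ)/def2-SVP to ωB97X-D/6-311+G(d,p)//B3LYP-D3(BJ)/def2-SVP raises the barrier, counted from the reactant at its lowest located minimum, by 1.3 kcal/mol. For a third, in electronic energy in the gas phase, the change from B3LYP-D3(BJ)/def2-SVP to B3LYP/6-31G(d)//B3LYP-D3(BJ)/def2-SVP moves the barrier, counted from the reactant at its lowest located minimum, by 0.2 kcal/mol, which counts as about the same.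

Solvent comes at the end of the list: going from the gas phase to a conductor-like polarizable continuum model of toluene at B3LYP-D3(BJ)/def2-SVP, in electronic energy, raises the barrier, counted from the reactant at its lowest located minimum, by 2.0 kcal/mol, and going from the gas phase to the SMD (solvation model based on density) continuum model of toluene at B3LYP-D3(BJ)/def2-SVP, in electronic energy, raises the barrier, counted from the reactant at its lowest located minimum, by 3.2 kcal/mol. The second solvent appears in two models as well: going from the gas phase to a conductor-like polarizable continuum model of acetonitrile at B3LYP-D3(BJ)/def2-SVP, in electronic energy, raises the barrier, counted from the reactant at its lowest located minimum, by 3.6 kcal/mol, and going from the gas phase to the SMD (solvation model based on density) continuum model of acetonitrile at B3LYP-D3(BJ)/def2-SVP, in electronic energy, raises the barrier, counted from the reactant at its lowest located minimum, by 5.0 kcal/mol.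

Finally, where does the step lead? The path ends with a 15.6 kcal/mol reaction energy in electronic energy between the minima at the two ends of the path at ωB97M-V/def2-TZVP//B3LYP-D3(BJ)/def2-SVP in the gas phase. The step also has a 21.3 kcal/mol reaction energy in electronic energy between the minima at the two ends of the path at B3LYP-D3(BJ)/def2-SVP in the gas phase. The calculation likewise gives a 16.4 kcal/mol reaction energy in electronic energy between the separate, relaxed molecules of the two sides at ωB97M-V/def2-TZVP//B3LYP-D3(BJ)/def2-SVP in the gas phase. The blind forecast of 4.0 kcal/mol for the reaction energy in electronic energy between the separate, relaxed molecules of the two sides at ωB97M-V/def2-TZVP//B3LYP-D3(BJ)/def2-SVP in the gas phase was 12.4 kcal/mol too low.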